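`COC(=O)[C:6]#[N+:7][O-:4].C[CH:1]=[O:3]`

The ring in which the bonds change holds five reacting atoms, C6, N7, O4, C1 and O3, in the step `COC(=O)[C:6]#[N+:7][O-:4].C[CH:1]=[O:3]>>COC(=O)[C:6]1=[N:7][O:4][C@H:1](C)[O:3]1`. The step drawn here, read from left to right, is a 1,3-dipolar cycloaddition of a nitrile oxide to a carbonyl group. On the left, C6 carries the ester group and a triple bond to N7, and N7, with its positive formal charge, bears O4, with its negative one. The second molecule has C1 double-bonded to O3, and a methyl group stands on C1. On the right, C6-O3 and O4-C1 are two new bonds that close the ring, O3-C1 drops to a single bond, and a double bond joins C6 and N7.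

How high is the barrier of this step? Which kind of energy does a quoted value belong to, and from which starting point is it counted? Unless something else is named, an energy here is an electronic energy at ωB97M-V/def2-TZVP on geometries from B3LYP-D3(BJ)/def2-SVP in the gas phase and a barrier is counted from the separated molecules. On that footing the calculation gives a barrier of 13.6 kcal/mol above the separated molecules, in electronic energy at ωB97M-V/def2-TZVP//B3LYP-D3(BJ)/def2-SVP in the gas phase.

Zero-point energy comes next, with a barrier of 14.7 kcal/mol above the separated molecules, in electronic energy with zero-point energy at ωB97M-V/def2-TZVP//B3LYP-D3(BJ)/def2-SVP in the gas phase. Enthalpy brings a barrier of 14.0 kcal/mol above the separated molecules, in enthalpy at ωB97M-V/def2-TZVP//B3LYP-D3(BJ)/def2-SVP in the gas phase. The step to free energy brings a barrier of 26.9 kcal/mol above the separated molecules, in free energy (harmonic, 1 atm) at ωB97M-V/def2-TZVP//B3LYP-D3(BJ)/def2-SVP in the gas phase. The treatment of the low modes brings a barrier of 27.3 kcal/mol above the separated molecules, in free energy (low modes after Grimme, 1 atm) at ωB97M-V/def2-TZVP//B3LYP-D3(BJ)/def2-SVP in the gas phase. The standard state of a free energy is the fixed concentration to which every dissolved species is referred. Referred to a molar concentration, the saddle point stands at a barrier of 25.0 kcal/mol above the separated molecules, in free energy (harmonic, 1 M) at ωB97M-V/def2-TZVP//B3LYP-D3(BJ)/def2-SVP in the gas phase, and with the low modes treated as before at a barrier of 25.4 kcal/mol above the separated molecules, in free energy (low modes after Grimme, 1 M) at ωB97M-V/def2-TZVP//B3LYP-D3(BJ)/def2-SVP in the gas phase.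

Each of these values starts from the separated molecules. The two partners also form a complex at the reactant end of the path, and the count can begin there instead. From this second zero the calculation has a barrier of 18.7 kcal/mol above the complex of the two partners, in electronic energy at ωB97M-V/def2-TZVP//B3LYP-D3(BJ)/def2-SVP in the gas phase. The same zero carries a barrier of 21.3 kcal/mol above the complex of the two partners, in free energy (harmonic, 1 atm) at ωB97M-V/def2-TZVP//B3LYP-D3(BJ)/def2-SVP in the gas phase.

How far apart do the two zeros lie? Counted from the complex of the two partners the barrier in electronic energy at B3LYP-D3(BJ)/def2-SVP in the gas phase is 7.1 kcal/mol higher than counted from the separated molecules. Keep basis-set superposition in mind: with a double-zeta basis, partners that sit close use each other's basis functions, so the complex and the saddle point both come out a few kcal/mol too low relative to the separated molecules.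

Where does the step lead? The path shows a reaction energy that comes to -34.6 kcal/mol between the minima at the two ends of the path, in electronic energy at ωB97M-V/def2-TZVP//B3LYP-D3(BJ)/def2-SVP in the gas phase. It also shows a reaction energy that comes to -24.9 kcal/mol between the minima at the two ends of the path, in electronic energy at B3LYP-D3(BJ)/def2-SVP in the gas phase.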